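`C[C:3]1=[C:7](c2cccc(F)c2)[CH2:5]O[CH2:6]1`

The two carbons that give up hydrogen, C5 and C6, are ring methylene carbons, and each is bonded to the ring oxygen. C5 stands next to C7, which carries the fluorophenyl group; C6 stands next to C3, which carries the methyl group. C3 and C7 are joined by the ring double bond, so each departing hydrogen is attached to a carbon between the oxygen and one end of that double bond. The reaction as drawn is `C[C:3]1=[C:7](c2cccc(F)c2)[CH2:5]O[CH2:6]1>>C[c:3]1[c:7](-c2cccc(F)c2)[cH:5]o[cH:6]1.[H][H]`. As drawn, from left to right, this step is a loss of dihydrogen from a five-membered ring (a 1,4-elimination across the ring). Reading the two sides against each other, H5-C5 and C6-H6 break and H5-H6 forms. The ring of five atoms stays closed, while C3-C7 drops to a single bond and C5-C7 and C3-C6 gain double-bond character.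

How high is the saddle point between these two ends? Does one number describe it, and what kind of energy does that number contain? From which point is it counted? What follows is electronic energy at ωB97M-V/def2-TZVP on geometries from B3LYP-D3(BJ)/def2-SVP in the gas phase wherever nothing else is named, with each barrier counted from the reactant at its lowest located minimum. The bare electronic energy is the natural start, and here the step has a barrier of 54.1 kcal/mol at ωB97M-V/def2-TZVP//B3LYP-D3(BJ)/def2-SVP in the gas phase, in electronic energy, above the reactant at its lowest located minimum. Zero-point energy is the next kind to enter, giving a barrier of 49.6 kcal/mol at ωB97M-V/def2-TZVP//B3LYP-D3(BJ)/def2-SVP in the gas phase, in electronic energy with zero-point energy, above the reactant at its lowest located minimum. Enthalpy brings a barrier of 49.1 kcal/mol at ωB97M-V/def2-TZVP//B3LYP-D3(BJ)/def2-SVP in the gas phase, in enthalpy, above the reactant at its lowest located minimum.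

The free energy of activation is the difference in Gibbs free energy between the saddle point and the starting minimum, the quantity that enters the rate constant of a step. In its harmonic form at the pressure standard state, the calculation arrives at a barrier of 50.2 kcal/mol at ωB97M-V/def2-TZVP//B3LYP-D3(BJ)/def2-SVP in the gas phase, in free energy (harmonic, 1 atm), above the reactant at its lowest located minimum. The molar standard state gives a barrier of 50.2 kcal/mol at ωB97M-V/def2-TZVP//B3LYP-D3(BJ)/def2-SVP in the gas phase, in free energy (harmonic, 1 M), above the reactant at its lowest located minimum. Treating the low modes after Grimme yields a barrier of 50.1 kcal/mol at ωB97M-V/def2-TZVP//B3LYP-D3(BJ)/def2-SVP in the gas phase, in free energy (low modes after Grimme, 1 atm), above the reactant at its lowest located minimum. With those low modes and the molar standard state in one count, the saddle point stands at a barrier of 50.1 kcal/mol at ωB97M-V/def2-TZVP//B3LYP-D3(BJ)/def2-SVP in the gas phase, in free energy (low modes after Grimme, 1 M), above the reactant at its lowest located minimum. The geometry level states this passage as a shift: at B3LYP-D3(BJ)/def2-SVP in the gas phase, free energy (low modes after Grimme, 1 M) in place of electronic energy lowers the barrier, counted from the reactant at its lowest located minimum, by 4.0 kcal/mol.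

Each of these barriers starts from the reactant at its lowest located minimum. The minimum at the reactant end of the path is a starting point of its own, and from it the step has a barrier of 54.1 kcal/mol at ωB97M-V/def2-TZVP//B3LYP-D3(BJ)/def2-SVP in the gas phase, in electronic energy, above the minimum at the reactant end of the path.

Where does the step lead? The step has a 14.6 kcal/mol reaction energy at ωB97M-V/def2-TZVP//B3LYP-D3(BJ)/def2-SVP in the gas phase, in electronic energy, between the minima at the two ends of the path. The path has a 13.2 kcal/mol reaction energy at B3LYP-D3(BJ)/def2-SVP in the gas phase, in electronic energy, between the minima at the two ends of the path.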